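`CC(=O)N[c:1]1nc[cH:8][n:6][n:2]1.Fc1ccc([C:3]#[CH:4])cc1`

Could you walk me through what happens, bond by bond, when this triazine meets this alkyne?

Gladly, and we start from the drawing. Two new bonds have to form, C1-C3 and C8-C4, and two have to break, C1-N2 and N6-C8, in the reaction as drawn: `CC(=O)N[c:1]1nc[cH:8][n:6][n:2]1.Fc1ccc([C:3]#[CH:4])cc1>>CC(=O)N[c:1]1nc[cH:8][cH:4][c:3]1-c1ccc(F)cc1.[N:6]#[N:2]`. Take the ring of `CC(=O)N[c:1]1nc[cH:8][n:6][n:2]1` and walk round it. It has six atoms. C1 carries the acetylated amino group and is bonded to N2; N2 is bonded to N6, N6 to C8, and C8 reaches back to C1 through one ring carbon and one ring nitrogen. So C1 and C8 stand across the ring from each other, with the pair N2 and N6 on one side. The partner `[CH:4]#[C:3]c1ccc(F)cc1` brings C3, which carries the fluorophenyl ring, and C4, which carries a hydrogen. Join C3 to C1 and C4 to C8, and a new six-membered ring appears in `CC(=O)N[c:1]1nc[cH:8][cH:4][c:3]1-c1ccc(F)cc1`, with C3 and C4 as neighbours. N2 and N6 stay bonded to each other and leave as `N#N`.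

As drawn, from left to right, this step is a Diels-Alder reaction of a triazine or pyridazine with an alkyne in which dinitrogen leaves in the same kinetic step. From the saddle point the path followed at this level leads down to the aromatic ring and dinitrogen and passes the bicyclic adduct's geometry without stopping at a minimum.

That gives us a few things to ask of the path: where the transition state lies, how high it stands, and in what sequence the four bonds change. We walk from the reactant end towards the product end. The level is B3LYP-D3(BJ)/def2-SVP in the gas phase, the energies are given in electronic energy and a barrier is counted from the complex of the two partners, unless something else is named. The bond orders are of Wiberg's kind, in the IAO basis.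

Look at the pair C8 and C4, then at C1 and C3. At 2% of the stretch of the path in which the bonds change, the electronic energy at B3LYP-D3(BJ)/def2-SVP in the gas phase is 17.3 kcal/mol above the complex of the two partners, with C1-C3 at 2.78 Å (bond order 0.05), C8-C4 at 2.25 Å (0.16), C1-N2 at 1.36 Å (1.30), N6-C8 at 1.35 Å (1.37).

Where does the transition state lie? The transition state comes at 16% of the stretch of the path in which the bonds change. The climb to this saddle point comes out as a 25.5 kcal/mol barrier at B3LYP-D3(BJ)/def2-SVP in the gas phase, in electronic energy, above the complex of the two partners. Beside it stands a 31.7 kcal/mol barrier at ωB97M-V/def2-TZVP//B3LYP-D3(BJ)/def2-SVP in the gas phase, in electronic energy, above the complex of the two partners. How far have the four bonds come at that saddle point? Early or late is judged here by the bond orders: on average the four forming and breaking bonds have come 20% of their way at the transition state (early under 40%, late over 60%), which makes it early; the place on the way, in per cent of the stretch, is a second measure. Which of the two new bonds has come further there, C1-C3 or C8-C4? At the transition state, C1-C3 is less advanced than C8-C4.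

Do the bonds change together or one after the other? Along the path C1-C3 lags behind C8-C4, and along the path C1-C3 changes before C1-N2. In figures, C8-C4 is half changed at 21% of the stretch of the path in which the bonds change, and C1-C3 is half changed at 44% of that stretch. And what of the two bonds that break? Along the path N6-C8 and C1-N2 change together. Here N6-C8 is half changed at 70% of the stretch of the path in which the bonds change, and C1-N2 is half changed at 72% of that stretch. The path runs in two stages through a single transition state, with no minimum between them.

Now keep your eye on C1-N2 and N6-C8, the two bonds that tie N2 and N6 to the ring. At 75% of the stretch of the path in which the bonds change, the electronic energy at B3LYP-D3(BJ)/def2-SVP in the gas phase is 7.5 kcal/mol below the complex of the two partners, with C1-C3 at 1.50 Å (bond order 1.03), C8-C4 at 1.47 Å (1.12), C1-N2 at 1.77 Å (0.58), N6-C8 at 1.78 Å (0.59). The path goes on beyond the point at 75% of that stretch: the energy there is still 80.5 kcal/mol above the minimum at the product end of the path. The calculation places the step at a reaction energy of -88.0 kcal/mol at B3LYP-D3(BJ)/def2-SVP in the gas phase, in electronic energy, between the minima at the two ends of the path.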